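How high is the barrier for this step, and what does its transition state look like?

Let us begin where the forecaster began. The forecaster thought of one concerted group transfer across a ring of six atoms. Partner A is `N[CH:4]([CH:3]=O)[CH2:9]O`, which bears H9, C3, C4 and C9, and partner B is `[CH2:6]=[CH2:5]`, which bears C5 and C6. Read the drawing of partner A with care: C3 is the aldehyde carbon, C4 bears the amino group, and C9 bears the hydroxy group and H9. In this step C5-C3 forms and C6-H9 forms, while H9-C9 breaks and C3-C4 breaks. C9-C4 rises to a double bond and C5-C6 drops to a single bond. The reacting atoms H9, C9, C4, C3, C5 and C6 make up the ring of six.

Now follow the forecast. The forecaster reasoned that cleaving a carbon-carbon sigma bond in a cyclic array should be costly. It reasoned that the amino and hydroxy groups should help somewhat by stabilising the developing double bond. The forecaster judged partner B a poor acceptor, and it expected a barrier beyond that of a typical ene reaction. The forecaster reasoned that the overall energy change should be close to neutral, since two sigma bonds and one pi bond would be replaced by the same set. It concluded that the transition state should be central. The forecaster expected the hydrogen transfer to stand near the middle of its course, with C5-C3 longer and looser than C6-H9 because carbon transfer should lag behind hydrogen transfer.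

Now for the energies, and here barriers are counted from the separated molecules; unless something else is named they are given in electronic energy, in the gas phase, at M06-2X/def2-TZVP//B3LYP-D3(BJ)/def2-SVP. With the saddle point and the minima on both sides kept as optimised at B3LYP-D3(BJ)/def2-SVP, the barrier in electronic energy above the separated molecules in the gas phase comes to 52.4 kcal/mol at B3LYP-D3(BJ)/def2-SVP, 63.3 kcal/mol at ωB97M-V/def2-TZVP and 61.3 kcal/mol at M06-2X/def2-TZVP. The blind forecast of 50.0 kcal/mol for the barrier in electronic energy above the separated molecules at M06-2X/def2-TZVP//B3LYP-D3(BJ)/def2-SVP in the gas phase came out 11.3 kcal/mol too low.

How is the first of those barriers made up? The 48.5 kcal/mol of electronic energy to distort partner A, the 22.2 kcal/mol of electronic energy to distort partner B and the electronic interaction energy of -18.3 kcal/mol between them add up to the barrier of 52.4 kcal/mol in electronic energy above the separated molecules at B3LYP-D3(BJ)/def2-SVP in the gas phase. On the orbital side, the gap from the HOMO of partner A to the LUMO of partner B at B3LYP-D3(BJ)/def2-SVP, 6.7 eV, is larger than the gap from the HOMO of partner B to the LUMO of partner A at B3LYP-D3(BJ)/def2-SVP, 6.4 eV. As for the course of the reaction, the path has a single stage.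

Let us look at the new bond to hydrogen. The optimised saddle point has C6-H9 at 1.32 Å at the transition state, on the way to C6-H9 at 1.10 Å at the product end of the path. The blind forecast of 1.45 Å for C6-H9 at the transition state came out 0.13 Å too long.

The new carbon-carbon bond comes next. The same structure has C5-C3 at 1.80 Å, on the way to C5-C3 at 1.51 Å at the product end of the path. The blind forecast of 2.25 Å for C5-C3 at the transition state came out 0.45 Å too long.

Now turn to the bonds that break. For the hydrogen leaving C9, the path runs from H9-C9 at 1.11 Å at the reactant end of the path to H9-C9 at 1.33 Å at the transition state. For the aldehyde carbon leaving C4, it runs from C3-C4 at 1.52 Å at the reactant end of the path to C3-C4 at 1.65 Å at the transition state.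

How far has each bond come? Here, by bond order is meant the Wiberg bond order in the IAO basis, by charge the IAO charge, at B3LYP-D3(BJ)/def2-SVP. C6-H9 stands at 50% of its change in bond order at the transition state, and C5-C3 stands at 62% of its change in bond order. By this measure, the forecast that C5-C3 would be looser than C6-H9 does not hold. H9-C9 stands at 52% of its change in bond order, while C3-C4 stands at 19% of its change in bond order. The remaining two carbon-carbon bonds carry a bond order of 1.09 for C9-C4 and a bond order of 1.26 for C5-C6. Along the path C6-H9 changes before C3-C4. Between the two molecules, partner A has taken up 0.03 e of charge at the transition state, and partner B has given up 0.03 e of charge at the transition state. On average the four forming and breaking bonds stand at 46% of their change in bond order at the transition state.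

That leaves the look of the transition state as a whole. The blind forecast that the transition state would be central holds: this is a central transition state.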